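`CC[C:7]#[N+:3][CH2-:2].COC[C:4]#[N:5]`

How high is the barrier of this ring closure, and what else moves with it when only the group on C4 is swapped?

Let us begin with the drawings and with what sits on the atoms that react, taking the methoxymethyl member as our model: `CC[C:7]#[N+:3][CH2-:2].COC[C:4]#[N:5]>>CC[C:7]1=[N:3][CH2:2][N:5]=[C:4]1COC`. One partner, `[CH2-:2][N+:3]#[C:7]CC`, is the same molecule in all four members. Its chain runs from C7 through N3 to C2. C7 carries an ethyl group, N3 bears a formal positive charge, and C2 is a methylene end with a formal negative charge. The other partner, here `COC[C:4]#[N:5]`, brings a cyano group made of C4 and N5. N5 carries nothing else, and C4 carries the group that varies.

Two bonds form in every member: C7-C4 and C2-N5. Each end of the chain finds one end of the cyano group. C4-N5 drops to a double bond, and so does C7-N3. The drawn product `CCC1=NCN=C1COC` is a ring of five atoms, three carbons and two nitrogens.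

Now look at what differs. The varied group sits directly on C4, a reacting atom. Start with the atom through which it attaches. In the methoxymethyl member that atom is a methylene carbon, and the next atom along is an oxygen, which carries a methyl group. Both `[N:5]#[C:4]c1cccc(Cl)c1` and `[N:5]#[C:4]c1cc(F)cc(F)c1` attach through a carbon of a benzene ring. The 3-chlorophenyl member has one chlorine on that ring and the 3,5-difluorophenyl member has two fluorines, with one ring carbon between each halogen-bearing carbon and the carbon attached to C4. The propyl member, `CCC[C:4]#[N:5]`, goes back to an open chain: a methylene carbon on C4, then carbon and hydrogen alone. Drawn this way, the members make two pairs: two open chains on C4, and two benzene rings on C4. Every difference lies on the cyano side, and the other partner stays untouched.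

How high is the climb in each member? And do the two pairs stay apart when the barriers come in?

A word on the energies before we answer: the level is ωB97M-V/def2-TZVP//B3LYP-D3(BJ)/def2-SVP in the gas phase and the energies are given in electronic energy, unless something else is named; a barrier is counted from the separated molecules. In rising order of the barrier in electronic energy above the separated molecules at ωB97M-V/def2-TZVP//B3LYP-D3(BJ)/def2-SVP in the gas phase: the methoxymethyl member, 4.8 kcal/mol; the 3,5-difluorophenyl member, 5.9 kcal/mol, and the 3-chlorophenyl member, 6.3 kcal/mol, about the same; the propyl member, 8.5 kcal/mol. Across the series, the calculation finds a range of 3.7 kcal/mol between the lowest and the highest value of the barrier in electronic energy above the separated molecules at ωB97M-V/def2-TZVP//B3LYP-D3(BJ)/def2-SVP in the gas phase in the series. Read that order against the two pairs, keeping the drawings beside it.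

Which other quantity changes from member to member alongside the barrier? Take one at a time, starting with the energy of the whole step, from the separated partners to the ring. In rising order of the reaction energy in electronic energy between the separate, relaxed molecules of the two sides at ωB97M-V/def2-TZVP//B3LYP-D3(BJ)/def2-SVP in the gas phase: the methoxymethyl member, -67.3 kcal/mol, and the 3,5-difluorophenyl member, -67.2 kcal/mol, and the 3-chlorophenyl member, -66.3 kcal/mol, about the same; the propyl member, -64.4 kcal/mol. Set that order beside the barriers and read the two in turn.

Next we move to the transition state itself, where the questions concern bonds and charges. For those, bond orders are Wiberg bond orders in the IAO basis and charges are IAO charges, at B3LYP-D3(BJ)/def2-SVP. Where on the path does the transition state stand? The transition state is early in all four members. How far has each new bond come at that point? C7-C4 has made 27% of its change in bond order at the transition state of the methoxymethyl member, and C2-N5 has made 20% of its change in bond order. Turning to the benzene rings, C7-C4 has made 27% of its change in bond order at the transition state of the 3-chlorophenyl member, and C2-N5 has made 19% of its change in bond order. With two fluorines on the ring, C7-C4 has made 26% of its change in bond order at the transition state of the 3,5-difluorophenyl member, and C2-N5 has made 20% of its change in bond order. Back on an open chain of carbons, C7-C4 has made 27% of its change in bond order at the transition state of the propyl member, and C2-N5 has made 20% of its change in bond order.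

Last comes the charge, one atom at a time. N5 is the nitrogen that takes up C2. On that atom the calculation shows a charge of -0.32 e on N5 at the transition state of the methoxymethyl member and a charge of -0.31 e on N5 at the transition state of the 3-chlorophenyl member. The remaining two members carry a charge of -0.30 e on N5 at the transition state of the 3,5-difluorophenyl member and a charge of -0.33 e on N5 at the transition state of the propyl member. C4 is the carbon that takes up C7. On that carbon stand a charge of 0.07 e on C4 at the transition state of the methoxymethyl member and a charge of 0.08 e on C4 at the transition state of the 3-chlorophenyl member. The remaining two members hold a charge of 0.08 e on C4 at the transition state of the 3,5-difluorophenyl member and a charge of 0.09 e on C4 at the transition state of the propyl member.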